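`CC(C)[C:3]#[N+:8][C-:9](C)C.N#CC[N:2]=[CH2:6]`

Both reactions share one partner, `[CH2:6]=[N:2]CC#N`, with a double bond between C6 and N2 and a cyanomethyl group on N2. Both share the core of the other reactant as well: a formal plus on N8, a formal minus on C9, two methyl groups on C9. I write out the isopropyl reaction with its labels: `CC(C)[C:3]#[N+:8][C-:9](C)C.N#CC[N:2]=[CH2:6]>>CC(C)[C:3]1=[N:8][C:9](C)(C)[N:2](CC#N)[CH2:6]1`. Two bonds form, C3-C6 and C9-N2. C6-N2 drops to a single bond, and C3-N8 drops from a triple to a double bond. The product `CC(C)C1=NC(C)(C)N(CC#N)C1` holds a five-membered ring. The hydrogen member ends in the same kind of ring, `CC1(C)N=CCN1CC#N`.

One thing differs. The group on C3 is isopropyl in `C[C-:9](C)[N+:8]#[C:3]C(C)C` and hydrogen in `[CH:3]#[N+:8][C-:9](C)C`. C3 gains a bond in this step. The change sits directly on a reacting atom, and C6 is its new neighbour. The other new bond, C9-N2, starts at the other end of that reactant.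

I have two questions. How high is the barrier in each member? How long is each new bond at each transition state?

Energies now. What follows is electronic energy at ωB97M-V/def2-TZVP on geometries from B3LYP-D3(BJ)/def2-SVP in the gas phase, with each barrier counted from the separated molecules, wherever nothing else is named. I take the barrier at once: going from the hydrogen member to the isopropyl member lowers the barrier in electronic energy above the separated molecules at ωB97M-V/def2-TZVP//B3LYP-D3(BJ)/def2-SVP in the gas phase by 2.2 kcal/mol, from -0.8 kcal/mol to -3.0 kcal/mol.

Then the transition states. By bond order is meant the Wiberg bond order in the IAO basis, by charge the IAO charge, at B3LYP-D3(BJ)/def2-SVP. The transition state is early in both members. I begin with the bond on the carbon that carries the changed group. C3-C6 at the transition state of the isopropyl member, 2.27 Å, is longer than that bond at the transition state of the hydrogen member, 2.19 Å. Then I go to C9-N2, the other new bond. C9-N2 at the transition state of the isopropyl member, 2.71 Å, is longer than that bond at the transition state of the hydrogen member, 2.62 Å. Charge comes next, and C3 is the atom to look at. The charge on C3 at the transition state of the hydrogen member, -0.11 e, is more negative than that at the transition state of the isopropyl member, 0.02 e. I move along to C9. The charge on C9 at the transition state of the isopropyl member, 0.12 e, is more negative than that at the transition state of the hydrogen member, 0.15 e. What about the two atoms of the partner's double bond, C6 and N2? The two members are about the same in the charge on C6 and the charge on N2, all at the transition state. I leave those two and go to where each step ends. The reaction energy in electronic energy between the separate, relaxed molecules of the two sides at ωB97M-V/def2-TZVP//B3LYP-D3(BJ)/def2-SVP in the gas phase for the isopropyl member, -72.4 kcal/mol, is lower than that for the hydrogen member, -69.3 kcal/mol.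

One question remains. Does the barrier go along with the C3-C6 distance at the transition state? In this pair the lower barrier in electronic energy above the separated molecules at ωB97M-V/def2-TZVP//B3LYP-D3(BJ)/def2-SVP in the gas phase goes with the longer C3-C6 distance at the transition state.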